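In `C[C:4]#[N+:9][O-:3].FC(F)(F)[N:7]=[CH2:2]>>C[C:4]1=[N:9][O:3][CH2:2][N:7]1C(F)(F)F`, the bonds to be made are C4-N7 and O3-C2, and no bond is broken outright. As drawn, from left to right, this step is a 1,3-dipolar cycloaddition of a nitrile oxide to an imine.

What is the molecule on the left? The nitrile oxide `C[C:4]#[N+:9][O-:3]` is a short chain of three reacting atoms. C4 bears a methyl group and is joined by a triple bond to N9, and N9 carries O3. As drawn, N9 has a formal positive charge and O3 a formal negative charge.

What is its partner? The imine `[CH2:2]=[N:7]C(F)(F)F` has a double bond between C2 and N7. C2 is a methylene end with two hydrogens. N7 bears the trifluoromethyl group, whose three fluorine atoms stand on a carbon outside the reacting set.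

Which end meets which? C4, the carbon of the nitrile oxide, bonds to N7, the nitrogen of the imine. O3 bonds to C2. At the saddle point the reacting atoms C4, N9, O3, C2 and N7 form a ring of five atoms.

What becomes of the multiple bonds? C4-N9 drops from a triple to a double bond. N7-C2 drops to a single bond. N9-O3 is drawn as a single bond on both sides.

What is new in the product? The molecule `C[C:4]1=[N:9][O:3][CH2:2][N:7]1C(F)(F)F` contains a five-membered ring and carries formal charges on none of its atoms. C4 now bears the methyl group, N9 by its double bond, and N7. N7 bears C4, C2 and the trifluoromethyl group, and the methylene carbon C2 stands between N7 and O3.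

Counted from the separated molecules: electronic energies, gas phase, geometries from B3LYP-D3(BJ)/def2-SVP throughout. This step's barrier is 10.9 kcal/mol at B3LYP/def2-SVP and 5.0 kcal/mol at B3LYP-D3(BJ)/def2-SVP: it moves by -5.9 kcal/mol. Among the 50 steps of its class computed alike the median move is -7.6 kcal/mol; between -9.2 kcal/mol and -5.6 kcal/mol lie eight of ten: this step lies inside that span. Add the class's median to a barrier at B3LYP/def2-SVP: in eight of ten or more of these steps the sum lay within 2.0 kcal/mol of the barrier at B3LYP-D3(BJ)/def2-SVP; on a next step of the class allow for as much. On this step itself 10.9 kcal/mol with the median added gives 3.3 kcal/mol, 1.7 kcal/mol from the 5.0 kcal/mol at B3LYP-D3(BJ)/def2-SVP: within that allowance; with nothing added the two barriers lie 5.9 kcal/mol apart; this step is itself among the 50 steps counted.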